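Start with the drawing: `CC[C:2](C)=[N+:4]=[N-:1].FC(F)(F)OC[C:3]#[CH:9]>>CC[C@:2]1(C)[N:4]=[N:1][C:3](COC(F)(F)F)=[CH:9]1`. The diazo carbon C2 carries an ethyl and a methyl group; N4 is the central nitrogen, drawn with the positive charge, and N1 is the terminal one, drawn with the negative charge. On the alkyne, C9 is the end carbon with its hydrogen. C3 carries a methylene group, and that methylene carries the trifluoromethoxy group. The second member keeps the diazo compound `CCC(C)=[N+]=[N-]` and swaps `C#CCOC(F)(F)F` for `C#CCOCC`, ethoxy in place of trifluoromethoxy, and nothing else changes.

C2-C9 and N1-C3 are the two bonds that form, C2-N4 drops to a single bond, and C3-C9 drops from a triple to a double bond. The new ring holds C2, N4, N1, C3 and C9. The varied group is bonded to no reacting atom: the methylene stands between it and C3.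

So what does a swap out there do to the barrier? And does anything at the reacting atoms differ between the two transition states?

For this pair, energies are given in electronic energy at ωB97M-V/def2-TZVP//B3LYP-D3(BJ)/def2-SVP in the gas phase and a barrier is counted from the separated molecules, unless something else is named. In the calculation, from the trifluoromethoxy member to the ethoxy member the barrier in electronic energy above the separated molecules at ωB97M-V/def2-TZVP//B3LYP-D3(BJ)/def2-SVP in the gas phase goes up by 2.3 kcal/mol, from 8.2 kcal/mol to 10.5 kcal/mol.

Now the transition states. Bond orders are Wiberg bond orders in the IAO basis, at B3LYP-D3(BJ)/def2-SVP. In each member the reacting atoms form a ring of five atoms. The varied group hangs from the methylene on C3. The bond to ask about next is N1-C3, at that carbon, and then C2-C9, at the other alkyne carbon. How long is each one, and how much of its change in bond order has each made in the two members? The two members are about the same in the C2-C9 distance, the N1-C3 distance, the share of its change in bond order that C2-C9 has made and the share of its change in bond order that N1-C3 has made, all at the transition state. As for the place on the path, the transition state is early in both members.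

Where does the step end? The trifluoromethoxy member closes to `CC[C@@]1(C)C=C(COC(F)(F)F)N=N1` and the ethoxy member to `CCOCC1=C[C@@](C)(CC)N=N1`. As computed, the reaction energy in electronic energy between the separate, relaxed molecules of the two sides at ωB97M-V/def2-TZVP//B3LYP-D3(BJ)/def2-SVP in the gas phase for the ethoxy member, -60.9 kcal/mol, is higher than that for the trifluoromethoxy member, -63.3 kcal/mol.

Last question: what do the two barriers look like with the method used for the geometries? That calculation has it that the barrier in electronic energy above the separated molecules at B3LYP-D3(BJ)/def2-SVP in the gas phase for the ethoxy member, 7.2 kcal/mol, is higher than that for the trifluoromethoxy member, 5.1 kcal/mol.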